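The bonds you have to break in `C[N:5]1[C:7](=[O:8])[C:4](=[O:3])[CH:10]=[C:9]1c1ncco1>>C/[N:5]=[C:9](\c1ncco1)[CH:10]=[C:4]=[O:3].[C-:7]#[O+:8]` are N5-C7 and C7-C4. The step drawn here, read from left to right, is a loss of carbon monoxide from a pyrrole-2,3-dione to an imidoylketene. What is the reactant? You are looking at a five-membered ring of N5, C7, C4, C10 and C9. N5 carries a methyl group. C7 and C4 are neighbouring carbonyl carbons, C7 with O8 and C4 with O3. C10 bears the one hydrogen of the ring and is double-bonded to C9, and C9 carries an oxazole ring, attached through the carbon between its nitrogen and its oxygen. What leaves? C7 and O8 leave as carbon monoxide, and C7-O8 rises to a triple bond, with a formal negative charge on C7 and a formal positive charge on O8. What becomes of the other four ring atoms? You now have an open chain: N5-C9 rises to a double bond, C10-C9 drops to a single bond, and C4-C10 rises to a double bond. At the end of that chain, C4 has two double bonds, one to C10 and one to O3. As its zero a barrier has the reactant at its lowest located minimum; a solvent model enters by single points alone, on the geometries optimised in the gas phase; the barriers told here are electronic energies, all at B3LYP-D3(BJ)/def2-SVP. This step has a barrier of 50.3 kcal/mol in a conductor-like polarizable continuum model of acetonitrile and one of 51.9 kcal/mol in the SMD (solvation model based on density) continuum model of acetonitrile, a shift of +1.6 kcal/mol with the change of model. In the class as counted, 245 steps, the shift of the barrier has +1.6 kcal/mol as its median and +1.3 kcal/mol to +1.9 kcal/mol as the span of eight in ten; this step, itself counted, lies within that span. Should a further step of the class come up, to get the barrier in the SMD model of acetonitrile, add 1.6 kcal/mol to the one in the conductor-like model of acetonitrile, the margin being 0.3 kcal/mol, the span's greatest distance from the median; no error of a continuum model is in that margin, only the spread of the shift. Put to this step, the rule gives 50.3 kcal/mol plus 1.6 kcal/mol, or 51.9 kcal/mol: to the tenth the barrier computed in the SMD model of acetonitrile; had nothing been added, 1.6 kcal/mol would lie between the two.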